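Notes to self on `[O:9]=[CH2:7].CC(C)=[N:5][C:3]#N>>CC(C)=[N:5][CH2:7][O:9][C:3]#N`. What sits where in the drawings: in `CC(C)=[N:5][C:3]#N` the imine nitrogen N5 is double-bonded to a carbon with two methyl groups and single-bonded to C3, the carbon of a cyano group. The partner `[CH2:7]=[O:9]` is only a carbonyl group, C7 with two hydrogens and O9. In the product `CC(C)=[N:5][CH2:7][O:9][C:3]#N` the C7-O9 unit stands between N5 and C3. C7-N5 forms, O9-C3 forms, N5-C3 breaks, and C7-O9 drops to a single bond. The reacting atoms N5, C3, O9 and C7 make a ring of four atoms at the transition state.

Now the blind forecast. The forecaster expected a costly four-centre exchange. It reasoned that the cyano group draws the lone pair of N5 away, so that N5 should be a weak nucleophile. The forecaster thought that nothing activates the carbonyl partner, and that C3 would have to bend to accept O9. It reasoned that an electrophilic C3 could take up the oxygen and should ease the cost somewhat. For the geometry the forecaster pictured the cyano transfer as the critical event, with N5-C3 expected to be clearly stretched and O9-C3 expected to be fairly close. The forecaster argued that stretching N5-C3 should cost as much bond order as O9-C3 picks up or more, so it guessed that N5-C3 would be the further along of the two.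

The RGD1 data set reports no path followed from this saddle point at a DFT level; it assigned the saddle point to this reaction with a trained classifier. The saddle point and the energies are the set's: electronic energies at B3LYP-D3/TZVP in the gas phase, each side as the set optimised it, each molecule on its own. Ours, at B3LYP-D3(BJ)/def2-SVP on the set's geometries, are the bond orders (Wiberg, IAO basis) and the IAO charges.

How long are the three bonds in the ring? The optimised saddle point has C7-N5 at 1.57 Å and O9-C3 at 1.91 Å and N5-C3 at 1.42 Å at the transition state. For the oxygen contact, the forecast of 1.75 Å for O9-C3 is 0.16 Å shorter than the calculated value. The forecast of 1.65 Å for N5-C3 is 0.23 Å longer than the calculated value.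

How far has each bond come? In shares of bond order, C7-N5 has made 73% of its change in bond order, and O9-C3 has made 30% of its change in bond order. On the breaking bond: N5-C3 has made 22% of its change in bond order. Comparing the two new bonds, at the transition state, C7-N5 is further along than O9-C3. C7-N5 is further along than N5-C3 at the transition state. Now the cyano transfer pair. The blind forecast that N5-C3 would be further along than O9-C3 at the transition state is one that the numbers lean against: they put O9-C3 ahead, though not by enough on every measure for a firm call. As for where the saddle point lies between the two sides, the transition state is central.

How high is it? The calculation gives a 37.1 kcal/mol barrier above the separate reactants. About that height: the blind forecast of 50.0 kcal/mol for the barrier lies 12.9 kcal/mol over the calculated value. Setting the two sides against each other yields a -0.4 kcal/mol reaction energy. The way back has a reverse barrier above the product that comes to 37.5 kcal/mol.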